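`C[SiH:3](C)[CH2:2][C:1](C=O)=[O:9]>>C[SiH:3](C)[O:9][C:1](C=O)=[CH2:2]`

`C[SiH:3](C)[CH2:2][C:1](c1cc(F)cc(F)c1)=[O:9]>>C[SiH:3](C)[O:9][C:1](c1cc(F)cc(F)c1)=[CH2:2]`

The pair shown is made of two reactions of a single class: from left to right as drawn, a 1,3-shift of a silyl group from carbon to oxygen each time.

Study note, so I can rebuild this later: start from the core common to both members. On each left-hand side, silicon Si3 carries two methyl groups and a hydrogen and is bonded to the methylene carbon C2; C2 is bonded to the carbonyl carbon C1, and C1 is double-bonded to O9. On each right-hand side, Si3 is bonded to O9, O9 to C1, and C2 is a methylene end double-bonded to C1. Bond changes, once for both members: Si3-O9 is the new bond on the right-hand side and Si3-C2 is lost; C2-C1 rises to a double bond and C1-O9 drops to a single bond. The one group that differs stands on C1. In the formyl member it is a formyl group, attached through its carbon atom; in the 3,5-difluorophenyl member it is a phenyl ring, attached through one ring carbon, with its two fluorine atoms further off, at ring positions three and five counted from that carbon. On both sides of each reaction the attaching atom of the group is bonded directly to C1, an atom whose bonds change, and C1 is its one link to C2 and O9.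

Both reaction energies are defined alike: the difference between the reactant and the product, each at its lowest located minimum, with the left-hand side subtracted; what is compared throughout is the electronic reaction energy at B3LYP-D3(BJ)/def2-SVP; in the solvent model no structure is relaxed again: reactants and products stand as optimised in the gas phase; reaction energies are ranked with their signs, the more negative being the lower, and not ranked at 1.0 kcal/mol or less apart.

Taken in the gas phase, the reaction energy is -14.5 kcal/mol in the formyl member's case and -7.3 kcal/mol in the 3,5-difluorophenyl member's, so that the formyl member lies 7.2 kcal/mol lower.

The formyl member's reaction energy in a conductor-like polarizable continuum model of acetonitrile amounts to -13.2 kcal/mol, the 3,5-difluorophenyl member's to -5.4 kcal/mol; the formyl member's reaction energy is the lower of the two, by 7.8 kcal/mol.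

On paper, the 3,5-difluorophenyl member's reaction forwards and the formyl member's backwards add up to an exchange, whose energy is the 3,5-difluorophenyl member's reaction energy less the formyl member's.

The shifts from the gas phase to the conductor-like model of acetonitrile are +1.3 kcal/mol (the formyl member) and +1.9 kcal/mol (the 3,5-difluorophenyl member); that takes the difference from +7.2 kcal/mol to +7.8 kcal/mol: a change of 0.6 kcal/mol.

For this class the count runs over 196 pairs, which draw on 185 reactions: signs aside, the median is 1.9 kcal/mol for a reaction energy's shift and 0.4 kcal/mol for a difference's change, and 0.7 kcal/mol bounds the change in eight pairs out of ten; for the 145 pairs that can be ranked in the gas phase, the ranking in the conductor-like model of acetonitrile is the same in 135, reversed in none and too close to call in 10; that count includes this pair.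

If a further pair from the class is to be judged, carry the difference in the gas phase over unchanged; eight times out of ten the difference in the conductor-like model of acetonitrile lies within 0.7 kcal/mol of that; the ranking is kept in 135 of 145 ranked pairs; single reaction energies are shifted at least twice as much, 1.9 kcal/mol against 0.4 kcal/mol in the median; what is measured is the change of medium, not the error of the continuum model.

In this pair the difference changes by 0.6 kcal/mol, within the rule's 0.7 kcal/mol; and the formyl member keeps the lower reaction energy from the gas phase to the conductor-like model of acetonitrile.

How often such an estimate holds was counted on some computed cases of the class; for further cases it may hold less often.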